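At the reactant end of the path two separate molecules stand side by side: the azide `C[Si](C)(C)[N:3]=[N+:4]=[N-:8]` and the diene `C=CC[CH:1]=[CH2:5]`. The azide is a chain of three nitrogen atoms. N3 carries the trimethylsilyl group, N4 is the middle atom with the formal positive charge, and N8 is the terminal atom with the formal negative charge. The diene holds two carbon-carbon double bonds separated by one methylene group; the labelled one joins C1, which carries the chain with the other double bond, to the terminal methylene carbon C5. The reaction as drawn, with these labels, is `C[Si](C)(C)[N:3]=[N+:4]=[N-:8].C=CC[CH:1]=[CH2:5]>>C=CC[C@@H:1]1[N:3]([Si](C)(C)C)[N:4]=[N:8][CH2:5]1`. As drawn, from left to right, this step is a 1,3-dipolar cycloaddition of an azide to an alkene.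

Two bonds form, N3-C1 and N8-C5. In the drawing C1-C5 drops to a single bond, and N3-N4 drops to a single bond as well. The product carries a five-membered ring of C1, N3, N4, N8 and C5, with the trimethylsilyl group still on N3, a double bond between N4 and N8, and the allyl chain still on C1. The formal charges of the azide are gone from the drawing of the product. The second double bond of the diene is drawn unchanged, outside the ring.

The drawing alone leaves open how high the barrier stands and where the transition state lies on the path. Two conventions hold from here on. Unless the sentence names something else, read every energy as electronic energy at B3LYP-D3(BJ)/def2-SVP in the gas phase and every barrier as measured from the complex of the two partners. The bond orders are of Wiberg's kind, in the IAO basis.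

The atoms to watch along the path are N3 with C1 and N8 with C5. 4% into the stretch of the path in which the bonds change, the electronic energy at B3LYP-D3(BJ)/def2-SVP in the gas phase stands at 11.0 kcal/mol above the complex of the two partners; N3-C1 is 2.48 Å long (bond order 0.06), N8-C5 is 2.59 Å long (0.06).

How high is the barrier on this path? The calculation gives a barrier of 21.6 kcal/mol at B3LYP-D3(BJ)/def2-SVP in the gas phase, in electronic energy, above the complex of the two partners, set beside a barrier of 25.8 kcal/mol at ωB97M-V/def2-TZVP//B3LYP-D3(BJ)/def2-SVP in the gas phase, in electronic energy, above the complex of the two partners. Where does the transition state lie? The transition state is reached at 47% of the stretch of the path in which the bonds change. How far have the bond changes come at that point? Judged by how far the bond changes have come at the transition state, 38% on average (under 40% early, over 60% late), the transition state is early; the per cent of the stretch says where it lies on the way, which is another measure. The path has a single stage.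

Beyond the transition state, the pairs to look at are again N3 with C1 and N8 with C5. 95% into the stretch of the path in which the bonds change, the electronic energy at B3LYP-D3(BJ)/def2-SVP in the gas phase stands at 5.4 kcal/mol below the complex of the two partners; N3-C1 is 1.65 Å long (bond order 0.87), N8-C5 is 1.58 Å long (0.94).

At 95% of that stretch the path is not yet at its end: the energy there lies 11.6 kcal/mol above the minimum at the product end of the path. The calculation assigns the step a reaction energy of -17.0 kcal/mol at B3LYP-D3(BJ)/def2-SVP in the gas phase, in electronic energy, between the minima at the two ends of the path.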